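`C[C:9](C)=[N+:4]=[N-:7].C[C:3]([N+](=O)[O-])=[CH2:2]`

Two bonds have to be made in this step, C9-C3 and N7-C2, and none is broken outright. The reactants are `C[C:9](C)=[N+:4]=[N-:7]`, in which C9 carries two methyl groups and is joined to N4, with N7 as the terminal nitrogen bearing the formal negative charge, and `C[C:3]([N+](=O)[O-])=[CH2:2]`, in which C3 carries a methyl group and the nitro group and C2 is a methylene end. In the product `C[C:9]1(C)[N:4]=[N:7][CH2:2][C@@:3]1(C)[N+](=O)[O-]` the atoms C9, N4, N7, C2 and C3 make up a five-membered ring. The drawn structures show what goes with the ring closure. C9-N4 drops to a single bond. C3-C2 drops to a single bond as well. N4 and N7 remain joined by a double bond in the drawing, with the formal charges gone. C3 ends up with four different neighbours and becomes a stereocentre.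

At the transition state the reacting atoms form a ring of five atoms. The structures leave several things open. How long are the two new bonds at given points of the path? Where on the path does the transition state lie? How high is the barrier? Does the whole change take place in one stage or in several?

Two conventions are needed to follow the path. For the bonding, the bond orders are of Wiberg's kind, in the IAO basis and the charges are IAO charges. For the energies, unless something else is named, an energy here is an electronic energy at B3LYP-D3(BJ)/def2-SVP in the gas phase, and a barrier is counted from the complex of the two partners.

The place to look at, coming from the reactant end, is the pair of contacts between the two molecules: the fully substituted carbon C9 facing the nitro-bearing C3, and the terminal nitrogen N7 facing the methylene carbon C2. In the calculation, at 26% of the stretch of the path in which the bonds change the electronic energy at B3LYP-D3(BJ)/def2-SVP in the gas phase is 10.1 kcal/mol above the complex of the two partners, with C9-C3 at 2.59 Å (bond order 0.13), N7-C2 at 2.24 Å (0.23).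

The next thing to settle is the position of the top of the profile. According to the computed path, the transition state lies at 44% of the stretch of the path in which the bonds change. On the character of this saddle point, judged by how far the bond changes have come, the transition state is early.

Beyond the top the same two contacts remain the ones to watch, each with its length and its bond order. The optimised path shows that at 50% of the stretch of the path in which the bonds change the electronic energy at B3LYP-D3(BJ)/def2-SVP in the gas phase is 12.3 kcal/mol above the complex of the two partners, with C9-C3 at 2.33 Å (bond order 0.34), N7-C2 at 1.96 Å (0.52).

How far along is each new bond when its own change is counted? For the carbon-carbon contact, C9-C3 reaches half of its change at 61% of the stretch of the path in which the bonds change. For the nitrogen-carbon contact, N7-C2 reaches half of its change at 50% of that stretch.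

The question of stages concerns all the changing bonds of the ring. On this the computed bond orders are plain: along the path the bonds change in one stage.

What remains is the height of the climb itself. The geometry's own method yields a barrier in electronic energy above the complex of the two partners at B3LYP-D3(BJ)/def2-SVP in the gas phase that comes to 12.8 kcal/mol. A single-point evaluation on the same structures yields a barrier in electronic energy above the complex of the two partners at ωB97M-V/def2-TZVP//B3LYP-D3(BJ)/def2-SVP in the gas phase that comes to 13.5 kcal/mol.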